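The first thought on seeing `c1(ccccc1)[C@@H](Nc1ccc(cc1)S(=O)(N)=O)[C@H:5]([CH2:1]O)[O:4][C:6](C)=[O:9]>>[C:6]([OH:9])(C)=[O:4].c1c(S(=O)(N)=O)ccc(N[C@H](c2ccccc2)/[CH:5]=[CH:1]/O)c1` goes to the acetate on C5 and the hydrogen H1 on its neighbour C1, the carbon that also bears the hydroxyl group. The drawing shows a loss of acetic acid from an acetate. Reading across the arrow, O9-H1 forms, while O4-C5 and C1-H1 break. C5-C1 becomes a double bond in the enol on the right. In the acid beside it, C6-O4 becomes a double bond and C6-O9 falls to a single bond. C5 keeps its link to the carbon that bears the phenyl ring and the aniline nitrogen.

The forecaster reasoned that O9 should reach back for H1 and that O4-C5 should break in the same act. It reasoned that nothing catalyses the step and that charge separation finds no support in the gas phase. The forecaster expected both points to weigh on the barrier. It pictured partial positive charge on C5 and partial negative charge on the acetate. The forecaster judged that a secondary centre at C5 should help. It also reasoned that the carbons on either side of C5 should disfavour positive charge there. The hydroxyl oxygen on C1 was thought to help by weakening C1-H1. The forecaster expected H1 to sit about evenly placed between C1 and O9. It concluded with one figure for the barrier and one length each for O4-C5 and C1-H1.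

Now to the calculation. Geometries and energies were taken from a neural network potential named OrbMol v2. The potential imitates ωB97M-V in def2-TZVPD. Electronic energies were corrected by a small network trained on like steps at the potential's target DFT level. Gas-phase free energy (low modes treated after Grimme, at 298 K and 1 atm) is meant, measured from the minimum at the start of the path. This step carries a 41.8 kcal/mol barrier. The blind forecast of 46.0 kcal/mol for the barrier turned out 4.2 kcal/mol too high. Set against that stands a -1.1 kcal/mol reaction energy, from the first minimum to the last, the products staying together as one complex. A single starting conformer lies behind the barrier.

For a chemist, the structure at the top of that barrier is the interesting part. Wiberg bond orders are those of GFN2-xTB. Within the acetate carbon and its two oxygens, the calculation yields a bond order of 1.43 for C6-O9 at the saddle point and a bond order of 1.47 for C6-O4. On the enol side, the same structure has a bond order of 1.35 for C5-C1. Around the moving hydrogen it has a bond order of 0.30 for O9-H1 and a bond order of 0.51 for C1-H1. The bond to the leaving oxygen shows a bond order of 0.25 for O4-C5.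

Lengths give the plainest view of the same atoms. The new acid hydrogen has an O9-H1 length of 1.39 Å in the transition structure, and the acid on the right has O9-H1 at 0.98 Å in the path's last minimum. At the leaving oxygen, the optimised structures have an O4-C5 distance of 1.45 Å at the path's reactant end and O4-C5 at 2.12 Å in the transition structure. The forecast of 2.15 Å for O4-C5 lay 0.03 Å too long. Over at the hydroxyl-bearing carbon, they have C1-H1 of length 1.09 Å at the reactant end and C1-H1 at 1.26 Å at the transition state. The guess of 1.30 Å for C1-H1 lay 0.04 Å too long. Both the bond orders and the lengths put H1 on the C1 side of the even placing that the forecaster expected. The drawing leaves out a hydrogen bond from a hydrogen on nitrogen to O4, present at the saddle point and at the end. The thermal terms come from the potential without the correction.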